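Question: in the step `O[CH2:4][NH:3][CH:8]=[O:7]>>[H]/[N:3]=[CH:8]/[O:7][CH2:4]O`, which bonds change between which atoms, what is the barrier, and what margin belongs to a further step of the same pattern?

Answer: the reactant carries a hydroxyl group on the methylene carbon C4, and C4 is bonded to N3, the nitrogen of a formamide unit, which bears one hydrogen; next to N3 lies C8, which bears one hydrogen and a double bond to O7. This step is classed by the bonds that change in it: a carbon-oxygen bond forms, a carbon-nitrogen bond breaks, a carbon-nitrogen single bond becomes a double bond and a carbon-oxygen double bond becomes a single bond; the other members are steps that start from one molecule, taken from two public data sets and computed anew, that share this pattern. Of a structure only the changing bonds, and which of them have an atom in common, decide on membership; 10 non-hydrogen atoms is the largest member's size.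

The reactant is one open chain, and its reacting atoms form a row: C4, N3, C8, O7. The two ends of that row, C4 and O7, share no bond as drawn. At the saddle point C4, N3, C8 and O7 form a ring of four atoms. The hydroxymethyl group, C4 with its hydroxyl group, changes its partner: C4-N3 breaks and C4-O7 forms. Inside the row, C8-N3 rises to a double bond and C8-O7 drops to a single bond. What is new in the product is an open chain in which O7 bears the hydroxymethyl group and links it to C8, while N3 now bears its hydrogen and the double bond to C8.

In this class one molecule passes through the saddle point; level, geometries and harmonic frequencies: B3LYP-D3(BJ)/def2-SVP, gas phase; both barriers count from the minimum at the reactant end of the path. The zero-point energy is the vibrational energy left at absolute zero; the saddle point's share less the starting point's is added to the electronic barrier. This step has an electronic barrier of 62.2 kcal/mol; with zero-point energy it stands at 59.9 kcal/mol: a correction of -2.3 kcal/mol. Over 111 counted steps of the class: a median correction of -2.5 kcal/mol, -2.8 kcal/mol to -1.6 kcal/mol for four in five; this step's correction lies inside that range. Taking 2.5 kcal/mol off the electronic barrier of each of these steps gave the one with zero-point energy to within 0.9 kcal/mol in at least four cases in five: the margin to keep. Checked on this step itself: 59.7 kcal/mol from the rule, 59.9 kcal/mol from the calculation, a distance of 0.2 kcal/mol, inside the margin.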